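`CO/[C:10]([CH:8]=[CH2:1])=[CH:9]/[CH:3]=[CH:4]\[CH3:5]>>CO[C:10](=[CH:8]/[CH3:1])/[CH:9]=[CH:3]\[CH:4]=[CH2:5]`

`Oc1ccc(/[C:10]([CH:8]=[CH2:1])=[CH:9]/[CH:3]=[CH:4]\[CH3:5])cc1>>Oc1ccc([C:10](=[CH:8]/[CH3:1])/[CH:9]=[CH:3]\[CH:4]=[CH2:5])cc1`

Each of the two reactions drawn here, read from left to right, is a [1,7]-sigmatropic hydrogen shift.

The two reactants differ at one position, the group on C10: the methoxy member bears a methoxy group there, joined through its oxygen, and the 4-hydroxyphenyl member bears a benzene ring, joined through a ring carbon, with a hydroxyl group para to that carbon. The rest of the two drawings is the same. Each reactant is an open-chain triene built on seven carbons in the sequence C1, C8, C10, C9, C3, C4, C5, with a methylene end at C1, double bonds C8-C1, C9-C10 and C4-C3, and a methyl end at C5. In both reactions the H5-C1 bond forms and the H5-C5 bond breaks. C5-C4, C3-C9 and C10-C8 rise to double bonds, while C4-C3, C9-C10 and C8-C1 drop to single bonds. C10 takes no part in the hydrogen transfer and is next to neither C1 nor C5: C8 separates it from C1, and C9, C3 and C4 separate it from C5. Each product is an isomer of its reactant, again a triene, with a methyl end at C1, a methylene end at C5 and the same group on C10.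

Both kinds of energy rest on the geometries computed at B3LYP-D3(BJ)/def2-SVP, and the harmonic frequencies are computed there too; which barrier is the lower is said only for gaps over 1.0 kcal/mol; the level and the medium stay the same throughout: B3LYP-D3(BJ)/def2-SVP, in the gas phase; a barrier means, for both members, the height above the reactant at its lowest located minimum; the free energies are for 298.15 K, each molecule taken as an ideal gas at 1 atm.

In electronic energy, the methoxy member has a barrier of 25.4 kcal/mol and the 4-hydroxyphenyl member one of 21.8 kcal/mol; between the two lies a gap of 3.6 kcal/mol, the 4-hydroxyphenyl member being the lower.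

The barriers in free energy are 24.7 kcal/mol for the methoxy member and 21.4 kcal/mol for the 4-hydroxyphenyl member; between the two lies a gap of 3.3 kcal/mol, the 4-hydroxyphenyl member being the lower.

Going from electronic energy to free energy, the barrier of the methoxy member moves by -0.7 kcal/mol, that of the 4-hydroxyphenyl member by -0.4 kcal/mol; the gap, the 4-hydroxyphenyl member's barrier less the methoxy member's, goes from -3.6 kcal/mol to -3.3 kcal/mol: a move of 0.3 kcal/mol.

With 164 pairs of 66 reactions of this class counted, by size, the median move is 0.7 kcal/mol for a barrier and 0.3 kcal/mol for a gap, and eight gaps of ten move by 0.7 kcal/mol or less; among the 102 pairs with a called gap in electronic energy the order is the same in free energy for 79, the other way round for none and too close to call for 23; the count takes in this pair too.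

For a further pair of this class, the gap in electronic energy carries over to free energy as it is, within 0.7 kcal/mol in eight cases of ten; a barrier by itself moves by 0.7 kcal/mol in the median, at least twice as far as a gap (0.3 kcal/mol); the 0.7 kcal/mol comes from the spread of the gaps' moves and says nothing of the error of the harmonic treatment.

This pair's own move of the gap, 0.3 kcal/mol, lies within the 0.7 kcal/mol that covers eight cases of ten; and the order stands: the lower barrier is the 4-hydroxyphenyl member's in electronic energy and in free energy.

How often such an estimate holds was counted on some computed cases of the class; for further cases it may hold less often.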